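The two starting molecules are `Br[C:1]#[N+:4][O-:9]` and `O=C1CCC[C:5](Cl)=[CH:7]1`. In the first, a linear chain runs from bromine through C1 and N4 to O9, with a formal positive charge on N4 and a formal negative charge on O9. The second is a six-membered ring that holds a carbonyl group and one carbon-carbon double bond, C5-C7. C7 bears a hydrogen and sits next to the carbonyl carbon. C5 bears the chlorine and a ring methylene group.

The chain can add across the double bond in two orientations. On path 2, C1-C5 forms and O9-C7 forms, which gives `O=C1CCC[C@@:5]2(Cl)[C:1](Br)=[N:4][O:9][C@@H:7]12`. On path 1, C1-C7 forms and O9-C5 forms, which gives `O=C1CCC[C@@]2(Cl)ON=C(Br)[C@@H]12`. On each path the reacting atoms make a ring of five atoms at the transition state, and the chlorinated carbon ends with four bonds to atoms other than hydrogen.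

The forecaster reasoned that the new bond to C5 would be the one most sensitive to the groups around it. It reasoned that the oxygen end of the chain should be the slimmer end, and that the carbon end with its bromine should need more room. The forecaster thought that the position of C5 relative to the carbonyl group could draw the carbon end toward it (probably a mistake, since that position makes C5 electrophilic and the nucleophilic end of the chain is the oxygen), but it reasoned that the chlorine and the bromine would blunt this supposed pull. The forecaster expected that path 1 would have the lower barrier, and it expected a gap of small size.

For the energies, what follows is electronic energy at ωB97M-V/def2-TZVP on geometries from B3LYP-D3(BJ)/def2-SVP in the gas phase wherever nothing else is named, with each barrier counted from the separated molecules. On the question of which orientation, the blind forecast that path 1 would have the lower barrier holds: the barrier in electronic energy above the separated molecules at ωB97M-V/def2-TZVP//B3LYP-D3(BJ)/def2-SVP in the gas phase on path 1, 12.0 kcal/mol, is lower than that on path 2, 16.6 kcal/mol. As for the separation between them, the blind forecast of 2.0 kcal/mol for the gap by which path 1 would lie below the other, both barriers taken in electronic energy above the separated molecules at ωB97M-V/def2-TZVP//B3LYP-D3(BJ)/def2-SVP in the gas phase, came out 2.6 kcal/mol too small.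

The geometries come next. The optimised saddle point of path 2 has 2.18 Å for C1-C5 and 2.30 Å for O9-C7 at the transition state of path 2. That of path 1 has 2.18 Å for C1-C7 and 2.34 Å for O9-C5 at the transition state of path 1. In the calculation, the transition state is early in both paths.

From the common zero, the barrier in electronic energy above the separated molecules at ωB97M-V/def2-TZVP//B3LYP-D3(BJ)/def2-SVP in the gas phase of path 2 lies 4.6 kcal/mol above that of path 1. By these barriers, path 1 is favoured over path 2, of the paths computed. On the product side, the reaction energy in electronic energy between the separate, relaxed molecules of the two sides at ωB97M-V/def2-TZVP//B3LYP-D3(BJ)/def2-SVP in the gas phase on path 1, -54.2 kcal/mol, is lower than that on path 2, -48.0 kcal/mol.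

What sets the two saddle points apart in the distribution of charge? Here the bond orders are of Wiberg's kind, in the IAO basis and the charges are IAO charges, at B3LYP-D3(BJ)/def2-SVP. At the carbon end of the chain, the charge on C1 at the transition state of path 1, -0.11 e, and that at the transition state of path 2, -0.12 e, are about the same. At the oxygen end, the charge on O9 at the transition state of path 1, -0.32 e, is more negative than that at the transition state of path 2, -0.27 e. Which charge on O9 goes with which barrier? In this pair the lower barrier in electronic energy above the separated molecules at ωB97M-V/def2-TZVP//B3LYP-D3(BJ)/def2-SVP in the gas phase goes with the more negative charge on O9 at the transition state.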